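In `N#Cc1ccc([CH:1]=[CH2:4])cc1.FC(F)(F)[C:7](=[O:3])[O:8][OH:6]>>N#Cc1ccc([C@H:1]2[CH2:4][O:6]2)cc1.FC(F)(F)[C:7]([OH:3])=[O:8]` we have to make C4-O6, C1-O6 and H6-O3, and we have to break O6-H6 and O6-O8. The reagent `[O:3]=[C:7]([O:8][OH:6])C(F)(F)F` stays the same in both reactions, and O6 is the oxygen that ends up in the ring of `N#Cc1ccc([C@H:1]2[CH2:4][O:6]2)cc1`, bonded to both C1 and C4. What we vary is the group on C1. The 4-cyanophenyl member has its ring bonded directly to C1. The benzyl member, `[CH2:4]=[CH:1]Cc1ccccc1`, has a methylene group between its ring and C1. The group sits on an atom that takes on a new bond, while C4, at the other end of the carbon-carbon double bond, carries two hydrogens.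

How high is the barrier in each member? Which bonds at O6 differ between the two transition states, and where does each step end? Let us fix the convention for energies: unless the sentence names something else, read every energy as electronic energy at ωB97M-V/def2-TZVP on geometries from B3LYP-D3(BJ)/def2-SVP in the gas phase and every barrier as measured from the separated molecules. Taking the pair in the order we wrote it, going from the 4-cyanophenyl member to the benzyl member lowers the barrier in electronic energy above the separated molecules at ωB97M-V/def2-TZVP//B3LYP-D3(BJ)/def2-SVP in the gas phase by 2.7 kcal/mol, from 19.5 kcal/mol to 16.8 kcal/mol.

Now we look at each transition state, and we need a convention for that too: the bond orders are of Wiberg's kind, in the IAO basis, at B3LYP-D3(BJ)/def2-SVP. The group stands on C1. The next bond to ask about is C1-O6. How long is it in each member? C1-O6 at the transition state of the benzyl member, 2.10 Å, is shorter than that bond at the transition state of the 4-cyanophenyl member, 2.34 Å. The other new bond to O6 is C4-O6, at the methylene end. How long is that one? C4-O6 at the transition state of the 4-cyanophenyl member, 1.99 Å, is shorter than that bond at the transition state of the benzyl member, 2.18 Å. Which of the two has come further within each member? C4-O6 is further along than C1-O6 at the transition state of the 4-cyanophenyl member. For the benzyl side, at the transition state of the benzyl member, C4-O6 and C1-O6 are about equally far along.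

Then the bond that breaks at O6. How does O6-O8 stand against H6-O3? At the transition state of the 4-cyanophenyl member, O6-O8 is further along than H6-O3, and at the transition state of the benzyl member, H6-O3 is less advanced than O6-O8. H6 moves from O6 to O3 in the same step. At the transition state of the 4-cyanophenyl member, H6-O3 and O6-H6 are about equally far along. What of H6-O3, O6-H6 and O6-O8 across the pair? The two members are about the same in the H6-O3 distance, the O6-H6 distance, the O6-O8 distance and the mean share of their change in bond order that the several forming and breaking bonds have made, all at the transition state.

How evenly do the bonds change? The synchronicity at the transition state of the 4-cyanophenyl member, 0.61, is smaller than that at the transition state of the benzyl member, 0.69. Where on the path do the two saddle points stand? The transition state is early in both members. And the end of the step? The reaction energy in electronic energy between the separate, relaxed molecules of the two sides at ωB97M-V/def2-TZVP//B3LYP-D3(BJ)/def2-SVP in the gas phase for the 4-cyanophenyl member, -52.0 kcal/mol, is higher than that for the benzyl member, -53.2 kcal/mol.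

Does the C1-O6 distance at the transition state go along with the barrier in this pair?
In this pair the lower barrier in electronic energy above the separated molecules at ωB97M-V/def2-TZVP//B3LYP-D3(BJ)/def2-SVP in the gas phase goes with the shorter C1-O6 distance at the transition state.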